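In `COC(=O)[CH:4]=[N+:9]=[N-:2].c1cc(C[C:7]#[CH:6])co1>>COC(=O)[C@@H:4]1[N:9]=[N:2][C:7](Cc2ccoc2)=[CH:6]1` the bonds to make are C4-C6, from the diazo carbon to the terminal carbon of the alkyne, and N2-C7, from the end nitrogen of the diazo group to the inner carbon of the alkyne; no bond breaks outright. The partner on the left is methyl diazoacetate. Its C4 carries one hydrogen and the methyl ester group, with the ester's carbonyl carbon bonded directly to C4, and C4 is double-bonded to N9. N9 has the formal plus charge, and N2, at the end of the chain, has the formal minus charge. The partner on the right is a terminal alkyne. Its C6 carries the one alkyne hydrogen, and its C7 carries a methylene group. That methylene links the alkyne to a furan ring, at a ring carbon that is not next to the ring oxygen. C4-N9 drops to a single bond, and C6-C7 goes from a triple to a double bond. New in the product is a ring of five atoms, made up of C4, N9, N2, C7 and C6. C4 now bears four single bonds, to its hydrogen, the ester group, N9 and C6, and is a stereocentre. The formal charges on the nitrogens are gone.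

For this reaction's class there is a card (the numbers of one class's reactions, counted together), made from 31 reactions that we computed ourselves; as drawn, each is a 1,3-dipolar cycloaddition of a diazo compound to an alkyne; all of them pair a diazo compound with a terminal alkyne; of each the card counts the path that bonds the substituted carbon of the alkyne to the nitrogen end of the dipole. The setting: electronic energy, ωB97M-V/def2-TZVP//B3LYP-D3(BJ)/def2-SVP, the gas phase; a barrier is measured from the separated molecules. From 10.4 kcal/mol to 18.7 kcal/mol run the middle eight tenths of the card's barriers; the median of all is 15.5 kcal/mol. Estimating each member by the median of all the others gives a mean absolute error of 2.5 kcal/mol, and 55% of the members come out within two kcal/mol. The card's estimate for this reaction, made without it, comes to 15.4 kcal/mol. For this reaction the calculation gives a barrier of 18.7 kcal/mol. Against the card's middle eight tenths this barrier lies at the span's upper edge, within 0.1 kcal/mol of that end. At 3.3 kcal/mol too low, the estimate's miss is larger than the card's mean error of 2.5 kcal/mol. At the saddle point, C4-C6 measures 2.17 Å to 2.25 Å in eight of ten of the card's reactions, 2.23 Å by the card's estimate and 2.20 Å in the calculation; N2-C7 measures 2.26 Å to 2.41 Å in eight of ten of the card's reactions, 2.36 Å by the card's estimate and 2.27 Å in the calculation.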